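Let us start with what is drawn. The first molecule, `C=C[C:7]#[N+:9][O-:8]`, carries a vinyl group on C7, and C7 is joined to N9, which bears the positive formal charge and is joined in turn to O8, which bears the negative one. The second molecule, `CN(C)/[CH:1]=[CH:5]/C#N`, has a dimethylamino group on C1 and a cyano group on C5, on opposite sides of the double bond. In the product, `C=C[C:7]1=[N:9][O:8][C@@H:1](N(C)C)[C@@H:5]1C#N`, C7-C5 forms and O8-C1 forms. That closes a ring of five atoms, with the amino and cyano groups on neighbouring ring carbons.

What would we say with no computer at hand? The forecaster reasoned that the amino group should make C5 the nucleophilic end of the alkene. It expected C7 to act as the electrophilic end of its partner. The forecaster argued that such a push-pull alkene should bring the barrier below that of an unactivated alkene. The vinyl group on C7 was expected to cost only a small penalty. For the energy of reaction, the forecaster reasoned that two pi bonds would be traded for two sigma bonds, and that the lost conjugation of the enamine would cost little against that gain.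

Now we need an energy, and we fix our convention: the level is ωB97M-V/def2-TZVP//B3LYP-D3(BJ)/def2-SVP in the gas phase and the energies are given in electronic energy, unless something else is named; a barrier is counted from the separated molecules. For the climb to the saddle point we write on the board a barrier in electronic energy above the separated molecules at ωB97M-V/def2-TZVP//B3LYP-D3(BJ)/def2-SVP in the gas phase that comes to 10.8 kcal/mol. The blind forecast of 11.0 kcal/mol for the barrier in electronic energy above the separated molecules at ωB97M-V/def2-TZVP//B3LYP-D3(BJ)/def2-SVP in the gas phase lies 0.2 kcal/mol over the calculated value and counts as a hit. On the energy of the ring closure as a whole: the blind forecast of -40.0 kcal/mol for the reaction energy in electronic energy between the separate, relaxed molecules of the two sides at ωB97M-V/def2-TZVP//B3LYP-D3(BJ)/def2-SVP in the gas phase lies 2.2 kcal/mol over the calculated value.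

That same saddle point can be quoted in other kinds of energy. Zero-point energy is the vibrational energy that a molecule keeps even in its lowest vibrational state. With it included we get a barrier in electronic energy with zero-point energy above the separated molecules at ωB97M-V/def2-TZVP//B3LYP-D3(BJ)/def2-SVP in the gas phase that comes to 11.5 kcal/mol. The next kind on the board is a barrier in enthalpy above the separated molecules at ωB97M-V/def2-TZVP//B3LYP-D3(BJ)/def2-SVP in the gas phase that comes to 11.0 kcal/mol. Then comes the step to free energy: going from electronic energy to free energy (harmonic, 1 atm) at B3LYP-D3(BJ)/def2-SVP in the gas phase raises the barrier, counted from the separated molecules, by 13.6 kcal/mol. In that kind we have a barrier in free energy (harmonic, 1 atm) above the separated molecules at ωB97M-V/def2-TZVP//B3LYP-D3(BJ)/def2-SVP in the gas phase that comes to 24.4 kcal/mol. Treating the low modes differently leaves us with a barrier in free energy (low modes after Grimme, 1 atm) above the separated molecules at ωB97M-V/def2-TZVP//B3LYP-D3(BJ)/def2-SVP in the gas phase that comes to 25.0 kcal/mol. Changing the standard state as well, we arrive at a barrier in free energy (low modes after Grimme, 1 M) above the separated molecules at ωB97M-V/def2-TZVP//B3LYP-D3(BJ)/def2-SVP in the gas phase that comes to 23.1 kcal/mol.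

Last, we keep the geometries and change the level: the barrier in electronic energy above the separated molecules in the gas phase, always with the saddle point and the minima on both sides as optimised at B3LYP-D3(BJ)/def2-SVP, comes to 6.4 kcal/mol at B3LYP-D3(BJ)/def2-SVP, 13.4 kcal/mol at B3LYP/6-31G(d), 10.8 kcal/mol at M06-2X/6-311+G(d,p), 9.1 kcal/mol at PBE0-D3(BJ)/def2-TZVP and 10.8 kcal/mol at ωB97M-V/def2-TZVP.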